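`C/[C:8](=[CH:1]/[C:2](C(F)(F)F)=[O:5])[O:9][C:3](=O)c1cccnc1>>C[C:8](/[CH:1]=[C:2](/C(F)(F)F)[O:5][C:3](=O)c1cccnc1)=[O:9]`

`C/[C:8](=[CH:1]/[C:2](C(F)(F)F)=[O:5])[O:9][C:3](=O)c1ccccc1F>>C[C:8](/[CH:1]=[C:2](/C(F)(F)F)[O:5][C:3](=O)c1ccccc1F)=[O:9]`

The two reactions drawn here belong to one class: read from left to right, each is a 1,5-shift of an acyl group between the two oxygens of an enol ester of a 1,3-dicarbonyl compound.

The reacting skeleton is common to the 3-pyridyl member and the 2-fluorophenyl member. C8 carries a methyl group and O9 and is double-bonded to C1; C1 bears one hydrogen and is joined to C2; C2 carries a trifluoromethyl group and is double-bonded to O5. O9 is the enol oxygen, and it is bonded to C3, the carbonyl carbon of the ester. In each reaction O5-C3 forms and O9-C3 breaks. Along the chain from O9 to O5, the drawn bonds alternate anew: C8-O9 rises to a double bond, C1-C8 drops to a single bond, C2-C1 rises to a double bond and O5-C2 drops to a single bond. The one group that is changed is the ring on C3, and it is bonded directly to the atom that gains one bond to oxygen and loses another. In the 3-pyridyl member, the ring nitrogen lies one ring atom away from the ring carbon bonded to C3. In the 2-fluorophenyl member, the fluorine stands on a ring carbon next to that same position. Neither the ring nitrogen nor the fluorine is a reacting atom. Each product is again an enol ester, with the acyl group on O5, and its C8 end is a methyl ketone.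

A gap is called only where it is larger than 1.0 kcal/mol; the numbers compared are electronic energies in the gas phase; the two barriers have the same kind of zero: the reactant at its lowest located minimum; no structure is optimised anew for either level: the geometries are those of B3LYP-D3(BJ)/def2-SVP.

For the 3-pyridyl member the barrier at B3LYP-D3(BJ)/def2-SVP is 15.7 kcal/mol, for the 2-fluorophenyl member it is 13.8 kcal/mol; the 2-fluorophenyl member's is the lower by 1.9 kcal/mol.

At B3LYP-D3(BJ)/def2-TZVP, the 3-pyridyl member has a barrier of 15.8 kcal/mol and the 2-fluorophenyl member one of 14.6 kcal/mol; the 2-fluorophenyl member's is the lower by 1.2 kcal/mol.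

With the change of level the 3-pyridyl member's barrier moves by +0.1 kcal/mol and the 2-fluorophenyl member's by +0.8 kcal/mol; the gap between the two, counted as the 2-fluorophenyl member's barrier less the 3-pyridyl member's, changes from -1.9 kcal/mol to -1.2 kcal/mol, by 0.7 kcal/mol.

Taking the counted pairs of the class together, 311 pairs of 235 reactions, the median size of a barrier's move is 0.3 kcal/mol, that of a gap's move 0.3 kcal/mol; 0.7 kcal/mol or less is the move of eight gaps in ten; counted over the 175 pairs whose gap is called at B3LYP-D3(BJ)/def2-SVP: the same order at B3LYP-D3(BJ)/def2-TZVP in 144, the other order in none, too close to call in 31; this pair is among those counted.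

When a further pair of the class is taken up, the gap at B3LYP-D3(BJ)/def2-TZVP is usually found within 0.7 kcal/mol of the gap at B3LYP-D3(BJ)/def2-SVP; the barriers themselves move no further in this class: 0.3 kcal/mol in the median against 0.3 kcal/mol; what is counted is what the change of level does to a pair's gap, not the error of either level.

This pair's gap moves by 0.7 kcal/mol, within the allowance of 0.7 kcal/mol; the order of the two holds, with the 2-fluorophenyl member the lower at B3LYP-D3(BJ)/def2-SVP as at B3LYP-D3(BJ)/def2-TZVP.

How often such an estimate holds was counted on some computed cases of the class; for further cases it may hold less often.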